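The bonds to be made and broken are read off the two ends of the step: `CO[C@@H:9]1[CH2:5][CH:3]=[N:8]1>>CO/[CH:9]=[N:8]/[CH:3]=[CH2:5]`. The left side, `CO[C@@H:9]1[CH2:5][CH:3]=[N:8]1`, is a four-membered ring of C9, C5, C3 and N8, joined in that order and closed by the bond from N8 back to C9. The right side, `[CH2:5]=[CH:3]/[N:8]=[CH:9]/OC`, is an open chain of the same four atoms, in the order C9, N8, C3, C5.

As drawn, from left to right, this step is a four-electron ring opening of a 1-azetine.

Which bond is lost? C5-C9 breaks. It is the single bond of the ring that joins the methylene carbon C5 to the methoxy-bearing carbon C9, and these two atoms stand at the two ends of the chain. Each pair of neighbours in the chain is already joined in the ring, so no new bond appears between atoms that were apart.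

What becomes of the three ring bonds that remain? C5-C3 rises to a double bond. N8-C9 rises to a double bond. C3-N8 drops to a single bond. The ring holds one double bond and the chain holds two, one at each end, with a single bond in the middle.

How does this look from each atom? C3 has a double bond to N8 and a single bond to C5 in the ring, and the reverse in the chain. N8 has a double bond to C3 and a single bond to C9 in the ring, and the reverse in the chain. C9 and C5 each have a single bond to the other in the ring, and each has a double bond to its remaining neighbour in the chain.

What do these atoms carry? C9 bears the methoxy group, attached through oxygen, and one hydrogen. It is the one stereocentre of the ring, drawn with a defined configuration, and that stereocentre is gone in the chain. C5 bears two hydrogens and becomes a methylene end. C3 bears one hydrogen. N8 bears neither hydrogen nor substituent. The methoxy group is the one substituent on the ring, and it stays on C9, so it stands on one end of the breaking bond and next to N8. The other end of that bond carries hydrogens alone. No atom has a formal charge on either side.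

Energies are electronic, at B3LYP-D3(BJ)/def2-SVP in the gas phase, counted from the minimum at the reactant end of the path; how far a bond has come means the share made of its change in Wiberg bond order between the path's two ends.

The barrier comes to 20.2 kcal/mol, the reaction energy to -20.9 kcal/mol.

The saddle point in numbers: C5-C9 2.04 Å (bond order 0.55).

The breaking bond has come 45% of its way at the saddle point; the 284 steps of its class computed alike show a median of 46%, eight of ten between 44% and 50%: this step lies at the lower edge of that span, within a point of its end.

Of these steps the half with a reaction energy of -6.2 kcal/mol or under has its saddle points at a median of 45%, the other half at 47%: in this class the bonds have come less far at the saddle points of the more downhill steps; this step is of the more downhill half.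

Three classes, computed alike and ordered by their median reaction energies, each with that median and, behind it, the median of how far the bonds have come at its saddle points: a 1,3-dipolar cycloaddition of a nitrile ylide to an alkyne, 46 steps: -91.5 kcal/mol, 16%; a six-electron ring closure of a dienylketene to a cyclohexa-2,4-dienone, 94 steps: -28.2 kcal/mol, 28%; this step's class, 284 steps: -6.2 kcal/mol, 46%.

In this step's class the bonds have come within 4 points of the class's median in eight of ten or more of the steps: so much to allow for on a next step of the class; less far the more downhill that next step is.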